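Which bonds change, and between which atoms, when this open-chain molecule closes to a ring, and what correction does the barrier of the step take?

In `C/[CH:8]=[N:9]\[CH:1]=[C:2](/C)C(N)O>>C/[CH:8]=[N+:9]1\[CH-:1][C@:2]1(C)[C@H](N)O`, a methyl group stands on C8, and a methyl group and a carbon bearing an amino and a hydroxyl group stand on C2. The steps of one class all share one pattern of changing bonds between the same elements; in this step a carbon-nitrogen bond forms and a carbon-carbon double bond becomes a single bond; the members are steps that start from one molecule, taken from a public data set and computed anew. Membership goes by the changing bonds and by which of them share an atom, not by what else the molecule bears; the largest member has 10 non-hydrogen atoms.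

The reactant is an uncharged open chain in which C8-N9 and C1-C2 are both double bonds, and a single bond joins N9 to C1. C8 bears one hydrogen besides its methyl group, C1 bears one hydrogen and no other group, and C2 and N9 bear no hydrogen. In the step, the new bond C2-N9 forms between the nitrogen and the carbon that holds the two substituents. C1-C2 drops to a single bond. The product holds a three-membered ring of one nitrogen and two carbons. N9 now has three carbon neighbours and a formal positive charge. C1 bears a formal negative charge beside its one hydrogen. C2 now has four non-hydrogen neighbours, and it is drawn with a defined configuration, as is the carbon bearing the amino and hydroxyl groups.

The two barriers told here count from the minimum at the reactant end of the path; in this class one molecule passes through the saddle point; all at B3LYP-D3(BJ)/def2-SVP, geometries and harmonic frequencies too, as an ideal gas at 298.15 K and 1 atm. From electronic to Gibbs free energy a barrier adds three changes: zero-point energy, thermal enthalpy, and entropy times minus the temperature. -1.8 kcal/mol: that is the correction of this step, whose barrier is 64.5 kcal/mol in electronic energy and 62.7 kcal/mol in free energy. 77 steps counted for the class: a median correction of -1.3 kcal/mol, four in five between -2.6 kcal/mol and 0.0 kcal/mol; this step's correction lies inside that range. For a further step of the class: its electronic barrier less 1.3 kcal/mol, margin 1.3 kcal/mol: enough in at least four of five counted steps. Checked on this step itself: 63.2 kcal/mol from the rule, 62.7 kcal/mol from the calculation, a distance of 0.5 kcal/mol, inside the margin.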